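Let us start with what stands on the board. The reactant `[CH2:2]=[CH:4][CH2:8][O:13][c:3]1[cH:12][cH:9][cH:1][c:7](C(F)F)[cH:6]1` is a six-membered carbon ring that carries two groups. On C3 sits the oxygen O13, and O13 holds an allyl chain: the methylene C8, then C4, then the terminal carbon C2. On C7 sits the difluoromethyl group. Between C3 and C7 lies C6, which bears only a hydrogen. C6 is therefore flanked by both substituted ring carbons.

Now we compare with the product `[CH2:8]=[CH:4][CH2:2][C@@H:6]1[C:3](=[O:13])[CH:12]=[CH:9][CH:1]=[C:7]1C(F)F`. The bond C6-C2 forms, and the bond O13-C8 breaks. C3-O13 rises to a double bond, and in the chain C8-C4 rises to a double bond while C4-C2 drops to a single bond. The allyl chain ends up turned round, attached through C2 and with C8 as its free terminus. C6 now carries four single bonds and is a stereocentre, with a carbonyl group on one side and the carbon bearing the difluoromethyl group on the other.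

The reacting atoms are O13, C8, C4, C2, C6 and C3, and at the saddle point they take up a chair shape. The geometries of that saddle point and of the minima on both sides come from B3LYP-D3(BJ)/def2-SVP; every other level we put on the board is evaluated on those same structures.

What do we want to know? How high is the barrier at the geometry's own level? What does each of the other levels make of it? And by how much does each one differ from the starting value?

We fix one convention at this point: energies are given in electronic energy at B3LYP-D3(BJ)/def2-SVP in the gas phase, unless something else is named, and a barrier is counted from the reactant at its lowest located minimum.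

For the barriers, on the geometries optimised at B3LYP-D3(BJ)/def2-SVP, the saddle point's and those of the minima on both sides, the barrier in electronic energy above the reactant at its lowest located minimum in the gas phase comes to 32.6 kcal/mol at B3LYP-D3(BJ)/def2-SVP, 30.9 kcal/mol at B3LYP-D3(BJ)/6-31G(d), 30.9 kcal/mol at B3LYP-D3(BJ)/def2-TZVP, 40.7 kcal/mol at M06-2X/def2-TZVP, 36.1 kcal/mol at PBE0-D3(BJ)/def2-SVP and 38.9 kcal/mol at ωB97X-D/def2-TZVP.

Next we write down the reaction energies. At the geometry's own level we have a reaction energy of 9.3 kcal/mol in electronic energy between the separate, relaxed molecules of the two sides at B3LYP-D3(BJ)/def2-SVP in the gas phase. The other split-valence basis gives a reaction energy of 8.8 kcal/mol in electronic energy between the separate, relaxed molecules of the two sides at B3LYP-D3(BJ)/6-31G(d)//B3LYP-D3(BJ)/def2-SVP in the gas phase, and the triple-zeta basis gives a reaction energy of 9.5 kcal/mol in electronic energy between the separate, relaxed molecules of the two sides at B3LYP-D3(BJ)/def2-TZVP//B3LYP-D3(BJ)/def2-SVP in the gas phase. Then come a reaction energy of 11.8 kcal/mol in electronic energy between the separate, relaxed molecules of the two sides at M06-2X/def2-TZVP//B3LYP-D3(BJ)/def2-SVP in the gas phase and a reaction energy of 9.2 kcal/mol in electronic energy between the separate, relaxed molecules of the two sides at PBE0-D3(BJ)/def2-SVP//B3LYP-D3(BJ)/def2-SVP in the gas phase. The list closes with a reaction energy of 8.1 kcal/mol in electronic energy between the separate, relaxed molecules of the two sides at ωB97X-D/def2-TZVP//B3LYP-D3(BJ)/def2-SVP in the gas phase.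

Now the shifts in the barrier, in the same sequence of levels. Going from B3LYP-D3(BJ)/def2-SVP to B3LYP-D3(BJ)/6-31G(d)//B3LYP-D3(BJ)/def2-SVP, in electronic energy in the gas phase, lowers the barrier, counted from the reactant at its lowest located minimum, by 1.7 kcal/mol. Going from B3LYP-D3(BJ)/def2-SVP to B3LYP-D3(BJ)/def2-TZVP//B3LYP-D3(BJ)/def2-SVP, in electronic energy in the gas phase, lowers the barrier, counted from the reactant at its lowest located minimum, by 1.7 kcal/mol. Going from B3LYP-D3(BJ)/def2-SVP to M06-2X/def2-TZVP//B3LYP-D3(BJ)/def2-SVP, in electronic energy in the gas phase, raises the barrier, counted from the reactant at its lowest located minimum, by 8.1 kcal/mol. Going from B3LYP-D3(BJ)/def2-SVP to PBE0-D3(BJ)/def2-SVP//B3LYP-D3(BJ)/def2-SVP, in electronic energy in the gas phase, raises the barrier, counted from the reactant at its lowest located minimum, by 3.5 kcal/mol. Going from B3LYP-D3(BJ)/def2-SVP to ωB97X-D/def2-TZVP//B3LYP-D3(BJ)/def2-SVP, in electronic energy in the gas phase, raises the barrier, counted from the reactant at its lowest located minimum, by 6.3 kcal/mol.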